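The bonds to be made and broken are all in this drawing, and you can read them off it: `C[c:11]1[n:6][n:1][cH:4][n:7][n:8]1.O=C/[CH:9]=[CH:2]/C(F)(F)F>>C[C@@:11]12[N:6]=[N:1][C@@H:4]([N:7]=[N:8]1)[C@@H:9](C=O)[C@@H:2]2C(F)(F)F`. As drawn, from left to right, this step is a Diels-Alder reaction of an azine with an alkene.

Which bonds are made? Two of them, C11-C2 and C4-C9, and both are new carbon-carbon bonds. Which are broken? You will find no bond cut outright in this drawing: every other change is a change of bond order.

Now take the molecules in turn. On the left you have a six-membered ring of four nitrogens and two carbons, a tetrazine. Walk round it and you meet C11, N6, N1, C4, N7, N8, and then C11 again. C11 carries a methyl group and C4 carries a hydrogen. The two carbons are separated by two nitrogens on either side: C11 is bonded to N6 and N8, C4 to N1 and N7.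

The partner is an open-chain trans alkene, with C9 and C2 as its double-bond carbons. C9 carries a formyl group and a hydrogen; C2 carries a trifluoromethyl group and a hydrogen.

What happens to the remaining bonds? C2-C9 drops to a single bond. In the old ring, C11-N6, C11-N8, N1-C4 and N7-C4 each drop to a single bond, while N6-N1 and N8-N7 each rise to a double bond.

And what is new in the product? It is a bicyclic skeleton with C11 and C4 as bridgeheads, linked by three two-atom bridges: N6-N1, N8-N7 and C2-C9. C11 now bears its methyl group, two nitrogens and C2; C4 bears its hydrogen, two nitrogens and C9.

B3LYP-D3(BJ)/def2-SVP, gas phase, for energies, geometries and harmonic frequencies alike; in this class two molecules meet at the saddle point, and both barriers count from the separated molecules. Added here is the change in zero-point energy, the energy that a molecule's vibrations keep even at absolute zero. The barrier goes from 13.6 kcal/mol in electronic energy to 15.2 kcal/mol with zero-point energy: by +1.6 kcal/mol. Over 223 counted reactions of the class: a median of +1.8 kcal/mol, +1.5 kcal/mol to +2.1 kcal/mol for four in five. For a further reaction of the class: its electronic barrier plus 1.8 kcal/mol, margin 0.3 kcal/mol: enough in at least four of five counted reactions. Here: 15.4 kcal/mol by the sum, 15.2 kcal/mol by the calculation: 0.2 kcal/mol apart, inside the margin.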